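The methyl member, then the hydrogen member: `C[C:1]#[N+:7][CH2-:3].COc1cccc([C:4]#[C:9]C)c1>>COc1cccc([C:4]2=[C:9](C)[CH2:3][N:7]=[C:1]2C)c1` and `[CH:1]#[N+:7][CH2-:3].COc1cccc([C:4]#[C:9]C)c1>>COc1cccc([C:4]2=[C:9](C)[CH2:3][N:7]=[CH:1]2)c1`. Taken from left to right as drawn, the one reaction is a 1,3-dipolar cycloaddition of a nitrile ylide to an alkyne and so is the other.

Same in both: the alkyne partner, one and the same molecule on the left-hand side of the methyl member and of the hydrogen member. It is a benzene ring with a methoxy group and, meta to that group, the triple bond C4-C9, with C4 on the ring and a methyl group on C9. Beside it on the left-hand side stands the nitrile ylide, a chain of three atoms: C1 triply bonded to N7, N7 singly bonded to C3. N7 carries a formal plus, and C3, a methylene end, a formal minus.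

The right-hand side of each member is one molecule with no formal charges. It holds a five-membered ring. Going round it, the atoms run C1, C4, C9, C3, N7. Two bonds form, the same two in both members: C1-C4 and C3-C9. No bond is gone altogether as drawn. C4-C9 is triple on the left-hand side and double on the right-hand side, and the bond from C1 to nitrogen is likewise triple on the left and double on the right.

The one group that changes is the one on C1: the methyl member has a methyl group there, the hydrogen member a hydrogen atom. On the left-hand side it sits on the end carbon of the ylide, bonded to N7. On the right-hand side it sits on the ring carbon between N7 and C4. On both sides that puts it directly on an atom whose bonds change.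

Reaction energies are ranked with their signs, the more negative being the lower, and not ranked at 1.0 kcal/mol or less apart; reactants and products keep the structures optimised at B3LYP-D3(BJ)/def2-SVP, at whichever level their energy is computed; the four reaction energies are electronic energies, computed for the gas phase; either member's reaction energy is a difference between the separate, relaxed molecules of the two sides: right-hand side less left-hand side.

At M06-2X/def2-TZVP the reaction energy of the methyl member is -89.3 kcal/mol and that of the hydrogen member -88.3 kcal/mol; the two differ by 1.0 kcal/mol: too close to call.

At ωB97M-V/def2-TZVP the methyl member shows a reaction energy of -95.1 kcal/mol, the hydrogen member one of -93.4 kcal/mol: a difference of 1.7 kcal/mol, and the methyl member lies lower.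

Subtracting the methyl member's reaction energy from the hydrogen member's gives the energy of a formal exchange: the hydrogen member's reaction forwards, the methyl member's backwards.

The methyl member's reaction energy shifts by -5.8 kcal/mol between M06-2X/def2-TZVP and ωB97M-V/def2-TZVP; the hydrogen member's shifts by -5.1 kcal/mol: the difference goes from +1.0 kcal/mol to +1.7 kcal/mol, a change of 0.7 kcal/mol.

The count for this class covers 175 pairs built from 187 reactions: the median sizes are 4.8 kcal/mol for the shift of a reaction energy and 0.3 kcal/mol for the change of a difference; in eight pairs out of ten the change stays at 0.5 kcal/mol or less; a lower member is named at M06-2X/def2-TZVP in 96 pairs; at ωB97M-V/def2-TZVP that member stays lower in 85, gives way in none, and the call is too close in 11; this pair was itself counted.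

If a further pair from the class is to be judged, take the difference as it stands at M06-2X/def2-TZVP and use that value at ωB97M-V/def2-TZVP: eight pairs out of ten stay within 0.5 kcal/mol; of the 96 ranked pairs the ranking survives in 85; for a single reaction energy the median shift is 4.8 kcal/mol, two times the difference's 0.3 kcal/mol or more; agreement between the two settings is counted; the accuracy of either level is a separate matter.

Held against that rule, this pair's difference changes by 0.7 kcal/mol, outside the rule's 0.5 kcal/mol; the call is too close at M06-2X/def2-TZVP; at ωB97M-V/def2-TZVP the lower reaction energy belongs to the methyl member.

How often such an estimate holds was counted on some computed cases of the class; for further cases it may hold less often.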